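`Fc1ccc([CH2:3]/[CH:5]=[CH:11]\[CH:8]=[CH:7]/[CH:2]=[CH2:9])cc1>>Fc1ccc(/[CH:3]=[CH:5]/[CH:11]=[CH:8]\[CH:7]=[CH:2]/[CH3:9])cc1`

`c1coc([CH2:3]/[CH:5]=[CH:11]\[CH:8]=[CH:7]/[CH:2]=[CH2:9])n1>>c1coc(/[CH:3]=[CH:5]/[CH:11]=[CH:8]\[CH:7]=[CH:2]/[CH3:9])n1`

The two reactions drawn here belong to one class: read from left to right, each is a [1,7]-sigmatropic hydrogen shift.

The single change between the two structures is the group on C3: the 4-fluorophenyl member carries a 4-fluorophenyl group there, and the oxazol-2-yl member an oxazol-2-yl group. The 4-fluorophenyl group is a six-membered carbon ring with fluorine opposite the point of attachment. The oxazol-2-yl group is a five-membered ring holding one oxygen and one nitrogen, attached through the carbon between those two atoms. Each reactant is an open chain of seven carbons, running C3, C5, C11, C8, C7, C2, C9. C3 is a methylene carbon bearing H3, C9 is the terminal methylene end, and the chain holds three double bonds: C5-C11, C8-C7 and C2-C9. In both reactions the H3-C3 bond breaks and the H3-C9 bond forms. C3-C5, C11-C8 and C7-C2 each rise to a double bond, while C5-C11, C8-C7 and C2-C9 each drop to a single bond. The changed group is bonded directly to C3, an atom of the breaking bond. Each product is again a chain with three double bonds, now ending in a methyl group at C9, with C3 bearing the ring and one hydrogen.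

All barriers here are electronic energies in the gas phase; gaps of 1.0 kcal/mol or less are left uncalled; no structure is optimised anew for either level: the geometries are those of B3LYP-D3(BJ)/def2-SVP; a barrier means, for both members, the height above the reactant at its lowest located minimum.

At B3LYP-D3(BJ)/def2-SVP the calculation gives 18.2 kcal/mol for the 4-fluorophenyl member and 17.1 kcal/mol for the oxazol-2-yl member, a gap of 1.1 kcal/mol with the oxazol-2-yl member as the lower.

At B3LYP-D3(BJ)/def2-TZVP, the 4-fluorophenyl member has a barrier of 20.4 kcal/mol and the oxazol-2-yl member one of 19.2 kcal/mol; between the two lies a gap of 1.2 kcal/mol, the oxazol-2-yl member being the lower.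

The change from B3LYP-D3(BJ)/def2-SVP to B3LYP-D3(BJ)/def2-TZVP moves the 4-fluorophenyl member's barrier by +2.2 kcal/mol and the oxazol-2-yl member's by +2.1 kcal/mol; the gap, the oxazol-2-yl member's barrier less the 4-fluorophenyl member's, goes from -1.1 kcal/mol to -1.2 kcal/mol: a move of 0.1 kcal/mol.

Across 164 counted pairs of 66 reactions in this class, a gap moves by 0.2 kcal/mol in the median where a barrier moves by 2.1 kcal/mol (sizes alone), and by 0.4 kcal/mol or less in eight pairs of ten; of the 102 pairs whose gap is called at B3LYP-D3(BJ)/def2-SVP, the order is kept at B3LYP-D3(BJ)/def2-TZVP by 89, turned round by none and too close to call for 13; this pair is one of those counted.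

If a further pair of this class is in question, take the gap at B3LYP-D3(BJ)/def2-SVP as the estimate of the gap at B3LYP-D3(BJ)/def2-TZVP, usually to within 0.4 kcal/mol; against a gap's 0.2 kcal/mol, a barrier's own median move is 2.1 kcal/mol: twice as much or more; none of these numbers says how accurate either level is.

Worked on this pair: a move of 0.1 kcal/mol, within the 0.4 kcal/mol that eight of ten keep; the pair's order holds: the oxazol-2-yl member has the lower barrier at B3LYP-D3(BJ)/def2-SVP and at B3LYP-D3(BJ)/def2-TZVP.

How often such an estimate holds was counted on some computed cases of the class; for further cases it may hold less often.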